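Notes to self on one step, starting from the reacting atoms as drawn: `O=[C:7]=[C:5](Cl)Cl.C[Si](C)(C)[C:6]#[C:8]S(C)(=O)=O>>C[Si](C)(C)[C:6]1=[C:8](S(C)(=O)=O)[C:5](Cl)(Cl)[C:7]1=O`. C5 carries two chlorines and C7 carries the ketene oxygen, while C6 carries a trimethylsilyl group and C8 a methylsulfonyl group, attached through its sulfur. As drawn, from left to right, this step is a [2+2] cycloaddition of a ketene with an alkyne to a cyclobutenone. A second start with the sulfonyl group turned by a quarter turn about its bond to the alkyne carbon fell back into the same saddle point (b3lyp-d3bj with def2-svp), so no second one was found, and only this one turn was tried.

Two molecules stand on the left. The first is dichloroketene: C7 has a double bond to its oxygen and a double bond to C5, and those two double bonds are all that C7 has. The second is an alkyne whose carbons C6 and C8 are joined by a triple bond. Neither alkyne carbon has a hydrogen: C6 is bonded directly to silicon, which also holds three methyl groups, and C8 is bonded directly to sulfur, which also holds one methyl group and two oxygens.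

One molecule stands on the right, a cyclobutenone with a four-membered carbon ring. The two new bonds are C5-C8 and C7-C6. The drawing thus joins the chlorine-bearing ketene carbon to the sulfonyl-bearing alkyne carbon, and the ketene carbon with the oxygen to the silyl-bearing alkyne carbon. No pair of atoms comes apart on the way across. C5-C7 drops to a single bond, which leaves C5 with four single bonds, and C7 is now a ketone carbon. C6-C8 drops to a double bond, the one double bond in the ring.

One set of geometries, optimised at B3LYP-D3(BJ)/def2-SVP, serves both levels; each reaction energy is taken between the separate, relaxed molecules of the two sides; the comparison is of electronic energies in the gas phase. The reaction energy of this step is -48.1 kcal/mol at M06-2X/def2-TZVP, -51.9 kcal/mol at ωB97M-V/def2-TZVP; the shift is -3.8 kcal/mol. In this class, with 108 steps counted, the median shift is -3.8 kcal/mol and eight of ten fall between -4.7 kcal/mol and -2.8 kcal/mol; this step, not one of those counted, lies inside that span. With a further step of this class in hand, the reaction energy at ωB97M-V/def2-TZVP is estimated as the one at M06-2X/def2-TZVP less 3.8 kcal/mol, usually to within 1.0 kcal/mol, as far as that span reaches from the median; that margin is on the change of level alone. Worked on this step, -48.1 kcal/mol less 3.8 kcal/mol makes -51.9 kcal/mol: the value at ωB97M-V/def2-TZVP, to the tenth; if the 3.8 kcal/mol is left out, the gap comes to 3.8 kcal/mol.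

How often such an estimate holds was counted on some computed cases of the class; for further cases it may hold less often.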